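How high is the barrier of the step `c1c(NCc2cc(ccc2)Cl)ccc(n1)/[CH:7]=[N:10]\c1ccc(cc1)F.[OH:5][C:6]([C@@H]1CCC[N:8]1/[CH:1]=[CH:3]/C)=O>>N(c1ccc(nc1)[C@H:7]([C@@H:3](C)/[CH:1]=[N+:8]1/CCC[C@H]1[C:6]([O-:5])=O)[NH:10]c1ccc(F)cc1)Cc1cc(ccc1)Cl`, and how long are C7-C3 and H5-O5 at its transition state?

The forecaster could see the structures and the bonds that change, and it could see no number of the calculation. What happens here is an addition of a proline enamine to an imine. Read off the drawing, C3 of the enamine bonds to C7 of the imine, and H5 passes from O5 of the acid group to N10. C7-C3 and N10-H5 form, and H5-O5 breaks. C1-C3 falls to a single bond, N8-C1 becomes double, and N10-C7 turns into a single bond. The product carries a positive charge on N8 and a negative charge on O5.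

The forecaster reasoned that the enamine would be a good donor and that the pyridyl ring next to C7 would make that carbon more electrophilic. It expected protonation of N10 to be strongly coupled to the attack of C3. The forecaster thought that this coupling should keep the barrier down, while the loss of conjugation and the charge separation should keep it from being very small. The forecaster pictured C7-C3 as a bond that would be fairly long at the transition state. It reasoned that N10 should be much more basic than the carboxylate once attack begins. H5-O5 should therefore be clearly stretched, and H5 should be nearly shared and lean towards N10.

Now the calculation. The origin of both geometries and energies is the neural network potential OrbMol v2. The scale is gas-phase electronic energy, from the complex of the two partners. For the overall change the computation yields a 3.3 kcal/mol reaction energy between the two end minima. The step has a barrier of 20.2 kcal/mol. The blind guess of 11.0 kcal/mol for the barrier turned out 9.2 kcal/mol too low. The start is one located arrangement of the partners, in one conformer, which need not be the lowest.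

Next comes the carbon-carbon bond. The optimised saddle point has C7-C3 at 2.21 Å in the transition state. The forecast of 2.00 Å for C7-C3 lay 0.21 Å too short. The product has C7-C3 measuring 1.58 Å at the product end. GFN2-xTB provided the Wiberg bond orders. The transition state shows a bond order of 0.34 for C7-C3 in the transition state. The enamine part of that structure has a bond order of 1.39 for C1-C3 and a bond order of 1.41 for N8-C1. The imine and the acid group have a bond order of 1.34 for N10-C7 and a bond order of 1.47 for O5-C6.

The proton remains. Its two bonds at the saddle point show a bond order of 0.86 for N10-H5 and a bond order of 0.04 for H5-O5. The bond to nitrogen appears as N10-H5 at 1.03 Å at the transition state, beside N10-H5 at 1.01 Å in the path's last minimum. The bond to oxygen appears as H5-O5 at 1.00 Å at the reactant end of the path, beside H5-O5 at 1.88 Å in the transition state. The guess of 1.30 Å for H5-O5 proved 0.58 Å too short. The potential aims to copy ωB97M-V/def2-TZVPD. To agree with DFT on steps of this kind, the energy of the saddle point was lowered by three tenths of a kcal/mol. Zero-point energy is left out of the electronic energies, and a hydrogen moves in this step.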